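Which of the two cycloaddition paths open to `c1ccoc1` and `[CH2:9]=[C:5](C)S(C)(=O)=O`, endo or exo, has the lower barrier, and what sets their transition states apart?

Both paths start from the same two molecules, the diene `c1ccoc1` and the alkene `[CH2:9]=[C:5](C)S(C)(=O)=O`, and both make the same bonds. They differ by name, endo for one and exo for the other, and by the product that each delivers: `C[C@:5]1(S(C)(=O)=O)[CH2:9][C@H:2]2[CH:8]=[CH:3][C@@H:7]1O2` on the endo path and `C[C@@:5]1(S(C)(=O)=O)[CH2:9][C@H:2]2[CH:8]=[CH:3][C@@H:7]1O2` on the exo path. These two products have the same connections and differ in the configuration at C5.

With labels on the reacting atoms, the endo path reads `o1[cH:2][cH:8][cH:3][cH:7]1.CS(=O)(=O)[C:5](C)=[CH2:9]>>CS(=O)(=O)[C@:5]1(C)[C@H:7]2O[C@H:2]([CH:8]=[CH:3]2)[CH2:9]1`. In the five-membered ring of the diene, the oxygen is bonded to C2 and C7, and C8 and C3 lie between these two carbons. In the alkene, C9 is the methylene end, and C5 carries the methyl group and the methylsulfonyl group. Two new bonds form, C2-C9 and C7-C5. In the same step, C9-C5 drops to a single bond, C2-C8 and C3-C7 each drop to a single bond, and C8-C3 rises to a double bond. At the transition state of either path, the reacting atoms form a ring of six atoms.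

The product can be read atom by atom. C2 carries the oxygen, a hydrogen, C8 and C9. C7 carries the oxygen, a hydrogen, C3 and C5. C5 is bonded to C7, C9, the methyl group and the methylsulfonyl group. The six carbons C2, C8, C3, C7, C5 and C9 make up a carbon ring, and the oxygen bridges C2 and C7 across it.

With the bonds settled, the open questions concern energy and the transition states. How high is each barrier, and how wide is the gap between them?

For the energies that now enter, barriers are counted from the separated molecules; unless something else is named they are given in electronic energy, in the gas phase, at ωB97M-V/def2-TZVP//B3LYP-D3(BJ)/def2-SVP. Setting the two paths side by side, from the endo path to the exo path the barrier in electronic energy above the separated molecules at ωB97M-V/def2-TZVP//B3LYP-D3(BJ)/def2-SVP in the gas phase goes up by 2.0 kcal/mol, from 17.2 kcal/mol to 19.2 kcal/mol. On these two barriers, the endo path is favoured over the exo path, of the paths computed.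

What sets the two transition states apart? For the description of their bonding, bond orders are Wiberg bond orders in the IAO basis and charges are IAO charges, at B3LYP-D3(BJ)/def2-SVP. How far have C2-C9 and C7-C5 come at each transition state, and what charges do C2, C7, C9 and C5 carry there? The two paths are about the same in the share of its change in bond order that C2-C9 has made, the share of its change in bond order that C7-C5 has made, the charge on C2, the charge on C7, the charge on C9 and the charge on C5, all at the transition state. And where on its path does each saddle point stand? In the calculation, the transition state is central in both paths.

The products are the next thing to compare, each with the same bridged skeleton and with opposite configurations at C5. For these two products, the reaction energy in electronic energy between the separate, relaxed molecules of the two sides at ωB97M-V/def2-TZVP//B3LYP-D3(BJ)/def2-SVP in the gas phase on the exo path, -15.9 kcal/mol, is lower than that on the endo path, -14.1 kcal/mol.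

The geometry optimisation supplies its own pair of barriers: the barrier in electronic energy above the separated molecules at B3LYP-D3(BJ)/def2-SVP in the gas phase on the exo path, 14.3 kcal/mol, is higher than that on the endo path, 12.0 kcal/mol.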